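What sits on the reacting atoms? In the azide `[N-:1]=[N+:2]=[N:4]c1ccc(F)cc1` the nitrogen N4 carries a benzene ring with a fluorine in the para position, N2 is the central nitrogen with the formal positive charge, and N1 is the terminal nitrogen with the formal negative charge. In `[CH:9]1=[CH:7]C1` the carbons C7 and C9 share the double bond of a three-membered ring, and a methylene group bridges them.

Which bonds must change to reach `Fc1ccc([N:4]2[N:2]=[N:1][C@@H:9]3C[C@@H:7]32)cc1`? N4-C7 forms and N1-C9 forms. C7-C9 drops to a single bond, and so does N2-N4. The reacting atoms make up a ring of five atoms at the saddle point. The small carbon ring of the alkene is still there in the product as drawn, fused to the new ring.

What would one expect from the structures alone? The forecaster pictured both new bonds closing in a single transition state. It reasoned that the alkene carbons of the small ring are already bent toward their shape in the product, so that the usual cost of distortion should be small. The forecaster thought that the para fluorine would trim the barrier only marginally. For the reaction energy it reasoned that saturating C7 and C9 should release a large extra amount on top of what an azide and an alkene would normally give.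

How high is the climb? First the convention: unless something else is named, an energy here is an electronic energy at ωB97M-V/def2-TZVP on geometries from B3LYP-D3(BJ)/def2-SVP in the gas phase, and a barrier is counted from the separated molecules. For this saddle point the calculation gives a barrier of 14.3 kcal/mol in electronic energy above the separated molecules at ωB97M-V/def2-TZVP//B3LYP-D3(BJ)/def2-SVP in the gas phase. Against that number, the blind forecast of 11.0 kcal/mol for the barrier in electronic energy above the separated molecules at ωB97M-V/def2-TZVP//B3LYP-D3(BJ)/def2-SVP in the gas phase lies 3.3 kcal/mol under the calculated value. On the other side of the saddle point lies a reaction energy of -56.7 kcal/mol in electronic energy between the separate, relaxed molecules of the two sides at ωB97M-V/def2-TZVP//B3LYP-D3(BJ)/def2-SVP in the gas phase. The blind forecast of -56.0 kcal/mol for the reaction energy in electronic energy between the separate, relaxed molecules of the two sides at ωB97M-V/def2-TZVP//B3LYP-D3(BJ)/def2-SVP in the gas phase lies 0.7 kcal/mol over the calculated value and counts as a hit.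

What does the kind of energy do to the number? As the first correction, going from electronic energy to electronic energy with zero-point energy at B3LYP-D3(BJ)/def2-SVP in the gas phase moves the barrier, counted from the separated molecules, by 0.9 kcal/mol, which counts as about the same. One step on, going from electronic energy to enthalpy at B3LYP-D3(BJ)/def2-SVP in the gas phase moves the barrier, counted from the separated molecules, by 0.4 kcal/mol, which counts as about the same. With the free energy things look different: going from electronic energy to free energy (harmonic, 1 atm) at B3LYP-D3(BJ)/def2-SVP in the gas phase raises the barrier, counted from the separated molecules, by 12.2 kcal/mol. When the low modes are treated after Grimme, going from electronic energy to free energy (low modes after Grimme, 1 atm) at B3LYP-D3(BJ)/def2-SVP in the gas phase raises the barrier, counted from the separated molecules, by 12.9 kcal/mol.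

Which standard state is meant? A free energy for dissolved species refers each of them to a concentration of one mole per litre, whereas the gas convention refers each to a pressure of one atmosphere. On the molar scale the same saddle point has a barrier of 24.5 kcal/mol in free energy (harmonic, 1 M) above the separated molecules at ωB97M-V/def2-TZVP//B3LYP-D3(BJ)/def2-SVP in the gas phase.

From where is the count started? The two partners can first form a complex, and from it the calculation finds a barrier of 18.1 kcal/mol in electronic energy above the complex of the two partners at ωB97M-V/def2-TZVP//B3LYP-D3(BJ)/def2-SVP in the gas phase. In the harmonic free energy this second zero leads to a barrier of 20.7 kcal/mol in free energy (harmonic, 1 M) above the complex of the two partners at ωB97M-V/def2-TZVP//B3LYP-D3(BJ)/def2-SVP in the gas phase.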